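`C/[CH:9]=[CH:3]/[CH:4]=[CH2:6].COC(=O)C[CH:1]=[O:7]`

The bonds to make are C6-C1 and C9-O7, and the reaction as drawn is `C/[CH:9]=[CH:3]/[CH:4]=[CH2:6].COC(=O)C[CH:1]=[O:7]>>COC(=O)C[C@H:1]1[CH2:6][CH:4]=[CH:3][C@@H:9](C)[O:7]1`. C4-C3 rises to a double bond. C6-C4 drops to a single bond, C3-C9 drops to a single bond, and C1-O7 drops to a single bond. The methyl group stays on C9 and the side chain with the ester group stays on C1. The product carries a six-membered ring of C1, C6, C4, C3, C9 and O7. As drawn, from left to right, this step is a hetero-Diels-Alder reaction of a diene with a heterodienophile.

Anyone planning to make this ring wants a height for the pass between the two sides. The saddle point and the minima on both sides were optimised at B3LYP-D3(BJ)/def2-SVP in gas phase. At that saddle point the reacting atoms form a ring of six atoms, and the arrangement is endo. Every other level here is a single point on those geometries. How high is the barrier at the geometry's own level? What does each of the other levels give on the same structures? What does each give for the whole reaction? And how far does each barrier stand from the one at the geometry's own level?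

What follows is electronic energy at B3LYP-D3(BJ)/def2-SVP in the gas phase, with each barrier counted from the separated molecules, wherever nothing else is named. For this step the calculation gives a 14.7 kcal/mol barrier in electronic energy above the separated molecules at B3LYP-D3(BJ)/def2-SVP in the gas phase.

Keeping the basis set of the geometry, one single point yields a 23.8 kcal/mol barrier in electronic energy above the separated molecules at B3LYP/def2-SVP//B3LYP-D3(BJ)/def2-SVP in the gas phase. Keeping the functional of the geometry and taking another basis set, the next one yields a 14.0 kcal/mol barrier in electronic energy above the separated molecules at B3LYP-D3(BJ)/6-31G(d)//B3LYP-D3(BJ)/def2-SVP in the gas phase. Another functional on that second basis set brings a 16.6 kcal/mol barrier in electronic energy above the separated molecules at M06-2X/6-31G(d)//B3LYP-D3(BJ)/def2-SVP in the gas phase. That functional on a third basis set brings a 20.2 kcal/mol barrier in electronic energy above the separated molecules at M06-2X/def2-TZVP//B3LYP-D3(BJ)/def2-SVP in the gas phase. One more functional on the third basis set ends the series with a 21.6 kcal/mol barrier in electronic energy above the separated molecules at ωB97X-D/def2-TZVP//B3LYP-D3(BJ)/def2-SVP in the gas phase.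

Now the reaction energies, in the same order of levels. The geometry's own level has a -29.1 kcal/mol reaction energy in electronic energy between the separate, relaxed molecules of the two sides at B3LYP-D3(BJ)/def2-SVP in the gas phase. The single point on the same basis set has a -22.4 kcal/mol reaction energy in electronic energy between the separate, relaxed molecules of the two sides at B3LYP/def2-SVP//B3LYP-D3(BJ)/def2-SVP in the gas phase. Next stands a -29.1 kcal/mol reaction energy in electronic energy between the separate, relaxed molecules of the two sides at B3LYP-D3(BJ)/6-31G(d)//B3LYP-D3(BJ)/def2-SVP in the gas phase. Then comes a -36.3 kcal/mol reaction energy in electronic energy between the separate, relaxed molecules of the two sides at M06-2X/6-31G(d)//B3LYP-D3(BJ)/def2-SVP in the gas phase. The third basis set brings a -30.7 kcal/mol reaction energy in electronic energy between the separate, relaxed molecules of the two sides at M06-2X/def2-TZVP//B3LYP-D3(BJ)/def2-SVP in the gas phase. The series closes with a -28.4 kcal/mol reaction energy in electronic energy between the separate, relaxed molecules of the two sides at ωB97X-D/def2-TZVP//B3LYP-D3(BJ)/def2-SVP in the gas phase.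

Each barrier can now be set against the one at the geometry's own level, taking the single points in the same order. For the single point on the geometry's basis set, in electronic energy in the gas phase, the change from B3LYP-D3(BJ)/def2-SVP to B3LYP/def2-SVP//B3LYP-D3(BJ)/def2-SVP raises the barrier, counted from the separated molecules, by 9.1 kcal/mol. For the geometry's functional on the second basis set, in electronic energy in the gas phase, the change from B3LYP-D3(BJ)/def2-SVP to B3LYP-D3(BJ)/6-31G(d)//B3LYP-D3(BJ)/def2-SVP moves the barrier, counted from the separated molecules, by 0.7 kcal/mol: the two values count as about the same. For the next functional on that basis set, in electronic energy in the gas phase, the change from B3LYP-D3(BJ)/def2-SVP to M06-2X/6-31G(d)//B3LYP-D3(BJ)/def2-SVP raises the barrier, counted from the separated molecules, by 1.9 kcal/mol. With the third basis set, in electronic energy in the gas phase, the change from B3LYP-D3(BJ)/def2-SVP to M06-2X/def2-TZVP//B3LYP-D3(BJ)/def2-SVP raises the barrier, counted from the separated molecules, by 5.5 kcal/mol. For the remaining functional, in electronic energy in the gas phase, the change from B3LYP-D3(BJ)/def2-SVP to ωB97X-D/def2-TZVP//B3LYP-D3(BJ)/def2-SVP raises the barrier, counted from the separated molecules, by 6.9 kcal/mol.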